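What happens in `CCOC(=O)[C@H:7]1[CH2:8][C:4](OC)=[N:3]1>>CCOC(=O)/[CH:7]=[N:3]\[C:4](OC)=[CH2:8]`, and how high is the barrier of this step?

Let us begin with the groups on the drawn reactant, `CCOC(=O)[C@H:7]1[CH2:8][C:4](OC)=[N:3]1`. It is a four-membered ring with one nitrogen and three carbons. Walking round the ring gives C7, C8, C4, N3 and back to C7. C7 carries one hydrogen and the ethyl ester group, attached through its carbonyl carbon. C8 is a methylene with two hydrogens and no other group. C4 carries a methoxy group through its oxygen and stands in a double bond to N3. N3 closes the ring by its single bond to C7, so C7 and C4 are the two ring carbons that bear groups, and they are both bonded to N3.

Now look at the other side of the reaction, `[CH2:8]=[C:4](/[N:3]=[CH:7]\C(=O)OCC)OC`. There is no ring here. Along the open chain the atoms run C8, C4, N3, C7, with the ester group on C7 at one end and the methylene C8 at the other.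

Take the changes one bond at a time. C8-C7 breaks, and that opens the ring. C8-C4 rises to a double bond, so C8 becomes a methylene end joined doubly to the carbon with the methoxy group. N3-C7 rises to a double bond, which puts the carbon with the ester group in a double bond to nitrogen. C4-N3 drops to a single bond. N3 now stands between C7 and C4, and each of those carbons carries one of the two double bonds of the product. No hydrogen moves: C7 keeps its one hydrogen and C8 its two. The ester and methoxy groups also stay on their carbons.

So how high is this step?

Energies are electronic, at B3LYP-D3(BJ)/def2-SVP; the barrier is counted from the minimum at the reactant end of the path; each number in a solvent rests on single points at the gas-phase geometries and is set against the gas phase; 0.5 kcal/mol or less counts as about the same.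

For this ring opening the calculation finds a barrier of 33.0 kcal/mol in the gas phase.

With the conductor-like model, acetonitrile raises the barrier by 1.0 kcal/mol; toluene raises it by 0.5 kcal/mol: the second counts as about the same as in the gas phase.

With SMD, acetonitrile raises the barrier by 1.8 kcal/mol; toluene raises it by 1.1 kcal/mol.

For acetonitrile SMD leaves the barrier 0.8 kcal/mol above the conductor-like model's, the larger of the two gaps between the models.

By charge is meant the IAO charge.

The labelled atoms are C7, C8, C4 and N3 of the ring as drawn, and the bonds that change at them are C8-C7, C8-C4, N3-C7 and C4-N3.

The labelled atoms bear about as much charge, whatever its sign, at the transition state as at the reactant end of the path.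

Take 100 steps computed alike whose labelled atoms bear about as much charge, signs aside, at the transition state: acetonitrile in the conductor-like model lowers the barrier in 51 of them, leaves it about the same in 33 and raises it in 16; this step is among the 16 with the higher barrier; in SMD acetonitrile raises this step's barrier.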